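`CC[C:9]1=[C:4](OC)[CH2:6][C:2](=O)[O:1][CH2:7]1`

Every member carries a methoxy group on C4 and the varied group on C9, the two carbons of the ring double bond. C9 also bears the methylene C7, which is joined to the ring oxygen O1. C4 also bears the methylene C6, which is joined to the carbonyl carbon C2. The ring is six-membered as drawn. Written for the ethyl member, the step is `CC[C:9]1=[C:4](OC)[CH2:6][C:2](=O)[O:1][CH2:7]1>>CC[C:9]([C:4](OC)=[CH2:6])=[CH2:7].O=[C:2]=[O:1]`. Two bonds break, C6-C2 and C7-O1. In the same step C6-C4 rises to a double bond, C9-C7 rises to a double bond, O1-C2 rises to a double bond and C4-C9 drops to a single bond. A diene and carbon dioxide leave as separate molecules.

What differs from member to member is the group on C9, an atom whose own bonds change in the step. In the ethyl, propyl and cyclobutyl members, a saturated carbon is bonded to C9. In the formyl member `COC1=C(C=O)COC(=O)C1` and the propanoyl member `CCC(=O)C1=C(OC)CC(=O)OC1`, that atom is a carbonyl carbon. In the methoxycarbonyloxy member `COC(=O)OC1=C(OC)CC(=O)OC1`, it is an oxygen, itself bonded to a carbonyl carbon.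

The forecaster reasoned that the formyl and propanoyl groups could conjugate with the diene being born, and that this delocalization would lower both barriers. It thought that the smaller formyl group should sit flatter and lie a little below the propanoyl member. The forecaster expected only weak help from the saturated groups. It reasoned that the bent bonds of the cyclobutyl ring should conjugate a little better than unbranched chains, and that the propyl member should lie marginally below the ethyl member. The forecaster argued that the methoxycarbonyloxy group would pull inductively through oxygen and twist out of the diene plane, and that this member should have the highest barrier of the six.

For the energies that now enter, energies are given in electronic energy at ωB97M-V/def2-TZVP//B3LYP-D3(BJ)/def2-SVP in the gas phase, unless something else is named, and a barrier is counted from the reactant at its lowest located minimum. On the order of the six barriers: the blind forecast that the barriers would rise in the order the formyl member, the propanoyl member, the cyclobutyl member, the propyl member, the ethyl member and the methoxycarbonyloxy member does not hold: in rising order of the barrier in electronic energy above the reactant at its lowest located minimum at ωB97M-V/def2-TZVP//B3LYP-D3(BJ)/def2-SVP in the gas phase: the ethyl member, 33.1 kcal/mol, and the cyclobutyl member, 33.2 kcal/mol, and the propyl member, 33.6 kcal/mol, about the same; the methoxycarbonyloxy member, 36.9 kcal/mol, and the formyl member, 37.3 kcal/mol, and the propanoyl member, 37.7 kcal/mol, about the same. These values span a range of 4.6 kcal/mol between the lowest and the highest value of the barrier in electronic energy above the reactant at its lowest located minimum at ωB97M-V/def2-TZVP//B3LYP-D3(BJ)/def2-SVP in the gas phase in the series.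

What of the step as a whole, from the lactone to the separated diene and carbon dioxide? For two of the groups joined through a saturated carbon, the calculation has a reaction energy of -1.9 kcal/mol in electronic energy between the separate, relaxed molecules of the two sides at ωB97M-V/def2-TZVP//B3LYP-D3(BJ)/def2-SVP in the gas phase for the cyclobutyl member and a reaction energy of -1.6 kcal/mol in electronic energy between the separate, relaxed molecules of the two sides at ωB97M-V/def2-TZVP//B3LYP-D3(BJ)/def2-SVP in the gas phase for the ethyl member. The third such group brings a reaction energy of -0.8 kcal/mol in electronic energy between the separate, relaxed molecules of the two sides at ωB97M-V/def2-TZVP//B3LYP-D3(BJ)/def2-SVP in the gas phase for the propyl member. The group joined through oxygen brings a reaction energy of -1.1 kcal/mol in electronic energy between the separate, relaxed molecules of the two sides at ωB97M-V/def2-TZVP//B3LYP-D3(BJ)/def2-SVP in the gas phase for the methoxycarbonyloxy member. The two groups joined through a carbonyl carbon bring a reaction energy of 1.7 kcal/mol in electronic energy between the separate, relaxed molecules of the two sides at ωB97M-V/def2-TZVP//B3LYP-D3(BJ)/def2-SVP in the gas phase for the formyl member and a reaction energy of 2.7 kcal/mol in electronic energy between the separate, relaxed molecules of the two sides at ωB97M-V/def2-TZVP//B3LYP-D3(BJ)/def2-SVP in the gas phase for the propanoyl member. Does the reaction energy go along with the barrier here?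

Among the six members, in every pair that differs in both, the lower barrier in electronic energy above the reactant at its lowest located minimum at ωB97M-V/def2-TZVP//B3LYP-D3(BJ)/def2-SVP in the gas phase goes with the lower reaction energy between the separate, relaxed molecules of the two sides; in three further pairs the barrier differs though the reaction energy does not.

Next comes the transition state itself. The carbon-carbon bond that breaks is the place to begin: in rising order of the length of C6-C2 at the transition state: the cyclobutyl member, 1.66 Å, and the ethyl member, 1.67 Å, and the propyl member, 1.67 Å, and the methoxycarbonyloxy member, 1.69 Å, about the same; the propanoyl member, 1.73 Å, and the formyl member, 1.74 Å, about the same. Does that distance go along with the barrier here?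

Among the six members, in every pair that differs in both, the lower barrier in electronic energy above the reactant at its lowest located minimum at ωB97M-V/def2-TZVP//B3LYP-D3(BJ)/def2-SVP in the gas phase goes with the shorter C6-C2 distance at the transition state; in three further pairs the barrier differs though that distance does not.

By bond order is meant the Wiberg bond order in the IAO basis, at B3LYP-D3(BJ)/def2-SVP. How far has each breaking bond changed at the transition state? For the carbon-carbon bond, in rising order of the share of its change in bond order that C6-C2 has made at the transition state: the cyclobutyl member, 23%, and the ethyl member, 23%, and the propyl member, 23%, and the methoxycarbonyloxy member, 25%, about the same; the propanoyl member, 31%, and the formyl member, 32%, about the same. On the oxygen side, C7-O1 has covered 70% of the way to its product bond order at the transition state of the ethyl member, and C7-O1 has covered 70% of the way to its product bond order at the transition state of the propyl member. In the same way, C7-O1 has covered 70% of the way to its product bond order at the transition state of the cyclobutyl member, and C7-O1 has covered 69% of the way to its product bond order at the transition state of the methoxycarbonyloxy member. For the two carbonyl groups, C7-O1 has covered 73% of the way to its product bond order at the transition state of the formyl member, and C7-O1 has covered 74% of the way to its product bond order at the transition state of the propanoyl member.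

How evenly do the bonds change? The three members with a saturated carbon on C9 show a synchronicity of 0.49 at the transition state of the cyclobutyl member, a synchronicity of 0.50 at the transition state of the ethyl member and a synchronicity of 0.50 at the transition state of the propyl member. The methoxycarbonyloxy member shows a synchronicity of 0.54 at the transition state of the methoxycarbonyloxy member. The propanoyl member shows a synchronicity of 0.59 at the transition state of the propanoyl member. The formyl member shows a synchronicity of 0.61 at the transition state of the formyl member. Two members can stand for the groups: C7-O1 is further along than C6-C2 at the transition state of the formyl member, and at the transition state of the ethyl member, C6-C2 is less advanced than C7-O1. As for the place on the path, the transition state is central in all six members.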